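`CC(C)(C)[S@:2](=[O:7])[S:4][CH2:9]c1ccoc1>>CC(C)(C)[S:2][OH:7].c1cc([CH:9]=[S:4])co1`

`CC(C)(C)[S@:2](=[O:7])[S:4][CH2:9]c1cc(F)cc(F)c1>>CC(C)(C)[S:2][OH:7].Fc1cc(F)cc([CH:9]=[S:4])c1`

The two reactions drawn here belong to one class: read from left to right, each is a syn elimination of a thiosulfinate over five centres, giving a thiocarbonyl compound and a sulfenic acid.

In the 3-furyl member and the 3,5-difluorophenyl member alike, S2 carries a tert-butyl group, a double bond to O7 and a single bond to S4, and it is drawn as a stereocentre. S4 is bonded to C9, a methylene carbon that holds H9 and one ring substituent. In both reactions the H9-O7 bond forms, while the H9-C9 bond and the S4-S2 bond break. C9-S4 rises to a double bond, and S2-O7 drops to a single bond. S2, O7, H9, C9 and S4 are the reacting atoms, and at the transition state they form a ring of five atoms.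

The one group that is changed is the ring substituent, and it sits directly on C9, a reacting atom. In the 3-furyl member it is a furan ring of four carbons and one oxygen, joined to C9 through a ring carbon beta to the oxygen. In the 3,5-difluorophenyl member it is a six-membered carbon ring with two fluorine atoms, both meta to the ring carbon joined to C9. The ring oxygen and the fluorine atoms are bonded to none of the reacting atoms. Each reaction gives the same sulfenic acid, in which S2 keeps its tert-butyl group and O7 carries the former H9. The second product is a thiocarbonyl compound in which C9 holds S4, one hydrogen and the ring.

One set of geometries, from B3LYP-D3(BJ)/def2-SVP, serves both kinds of energy, and the harmonic frequencies come from there too; the barriers are given at B3LYP-D3(BJ)/def2-SVP, in the gas phase, all of them; two barriers that lie 1.0 kcal/mol or less apart count as too close to call; both members' barriers are counted from the reactant at its lowest located minimum; the zero-point-corrected energy is the electronic energy plus the zero-point energy of the harmonic vibrations. In electronic energy one finds a barrier of 16.0 kcal/mol for the 3-furyl member and of 14.5 kcal/mol for the 3,5-difluorophenyl member; the gap is 1.5 kcal/mol, and the lower barrier is the 3,5-difluorophenyl member's. The barriers in the zero-point-corrected energy are 12.5 kcal/mol for the 3-furyl member and 11.0 kcal/mol for the 3,5-difluorophenyl member: the 3,5-difluorophenyl member has the lower barrier, by 1.5 kcal/mol. Going from electronic energy to the zero-point-corrected energy, the barrier of the 3-furyl member moves by -3.5 kcal/mol, that of the 3,5-difluorophenyl member by -3.5 kcal/mol: taken as the 3,5-difluorophenyl member's barrier less the 3-furyl member's, the gap is -1.5 kcal/mol before the change and after, the same to the tenth. Across 79 counted pairs of 61 reactions in this class, the same change of the kind of energy moves a barrier by 3.5 kcal/mol in the median and a pair's gap by 0.1 kcal/mol, sizes without sign; eight of ten gaps move by 0.2 kcal/mol or less; where the gap is called in electronic energy, in 40 pairs, the order holds in the zero-point-corrected energy in 38, turns in none and is too close to call in 2; the count takes in this pair too. Where a further pair of the class comes in, the gap in the zero-point-corrected energy is usually found within 0.2 kcal/mol of the gap in electronic energy; the barriers themselves move at least twice as far: 3.5 kcal/mol in the median against 0.1 kcal/mol; the 0.2 kcal/mol comes from the spread of the gaps' moves and says nothing of the error of the harmonic treatment. Here the gap moves by 0.0 kcal/mol, which is within the allowance of 0.2 kcal/mol; the pair's order holds: the 3,5-difluorophenyl member has the lower barrier in electronic energy and in the zero-point-corrected energy.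

How often such an estimate holds was counted on some computed cases of the class; for further cases it may hold less often.

Oxidised sulfur needs a larger basis than def2-SVP. With the geometries unchanged, a better level, ωB97M-V/def2-TZVP, gives electronic barriers of 27.0 kcal/mol for the 3-furyl member and 23.9 kcal/mol for the 3,5-difluorophenyl member.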